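`CC(C)(C)[C:8]#[N+:5][CH2-:7].C[C:4]#[CH:9]>>CC(C)(C)[C:8]1=[N:5][CH2:7][CH:9]=[C:4]1C`

`C[C:8]#[N+:5][CH2-:7].C[C:4]#[CH:9]>>C[C:8]1=[N:5][CH2:7][CH:9]=[C:4]1C`

Taken from left to right as drawn, each of the two reactions is a 1,3-dipolar cycloaddition of a nitrile ylide to an alkyne.

One group separates the two structures: the tert-butyl member has a tert-butyl group where the methyl member has a methyl group. The left-hand side of each reaction holds two molecules. One is the nitrile ylide, an open chain of three atoms, with C8 triple-bonded to N5, a formal positive charge on N5 and a formal negative charge on the methylene end, C7. The other is the alkyne, with its triple bond C4-C9, a methyl group on C4 and a hydrogen on C9. The right-hand side of each reaction is a single molecule with a five-membered ring and no formal charges. Two bonds are new there: C8-C4 and C7-C9. No bond is gone outright; the triple bond of the alkyne has become the double bond C4-C9, and the triple bond of the ylide has become a double bond between C8 and N5. The changed group sits directly on C8 on both sides, so on an atom whose bonds change: on the left C8 carries it beside N5, on the right C8 carries it as a ring atom joined to N5 and C4.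

Two reaction energies within 1.0 kcal/mol of each other are too close to call; otherwise the more negative one is named as the lower; the four numbers rest on the structures optimised at B3LYP-D3(BJ)/def2-SVP; right-hand side less left-hand side, taken between the separate, relaxed molecules of the two sides: that is either member's reaction energy; what is compared throughout is the electronic reaction energy in the gas phase.

At B3LYP-D3(BJ)/def2-SVP the tert-butyl member shows a reaction energy of -90.2 kcal/mol, the methyl member one of -92.4 kcal/mol; the methyl member's reaction energy is the lower of the two, by 2.2 kcal/mol.

The reaction energies at ωB97M-V/def2-TZVP are -93.4 kcal/mol (the tert-butyl member) and -95.9 kcal/mol (the methyl member); the two differ by 2.5 kcal/mol, with the methyl member the lower.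

Subtracting the tert-butyl member's reaction energy from the methyl member's gives the energy of a formal exchange: the methyl member's reaction forwards, the tert-butyl member's backwards.

Between B3LYP-D3(BJ)/def2-SVP and ωB97M-V/def2-TZVP the shifts in reaction energy are -3.2 kcal/mol for the tert-butyl member, -3.5 kcal/mol for the methyl member: the difference goes from -2.2 kcal/mol to -2.5 kcal/mol, a change of 0.3 kcal/mol.

From 305 reactions of this class 330 pairs were formed and counted: by size, reaction energies shift by 2.9 kcal/mol in the median and differences change by 0.4 kcal/mol; eight in ten differences change by no more than 0.7 kcal/mol; 193 pairs can be ranked at B3LYP-D3(BJ)/def2-SVP, and at ωB97M-V/def2-TZVP the ranking is unchanged in 174, reversed in none and lost, as too close, in 19; the pairs counted for the class include this pair.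

Given a further pair from this class, carry the difference at B3LYP-D3(BJ)/def2-SVP over unchanged; eight times out of ten the difference at ωB97M-V/def2-TZVP lies within 0.7 kcal/mol of that; of the 193 ranked pairs the ranking survives in 174; for a single reaction energy the median shift is 2.9 kcal/mol: at least twice a difference's 0.4 kcal/mol; agreement between the two settings is counted; the accuracy of either level is a separate matter.

The rule, applied to this pair, misses by 0.3 kcal/mol, within the 0.7 kcal/mol allowed; the methyl member stays the lower member, at B3LYP-D3(BJ)/def2-SVP and at ωB97M-V/def2-TZVP.

How often such an estimate holds was counted on some computed cases of the class; for further cases it may hold less often.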